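The bonds that change in `CO[C@@:1]1(C[Si](C)(C)C)[CH:6]=[CH:7][C:9]1=O>>CO/[C:1](C[Si](C)(C)C)=[CH:6]/[CH:7]=[C:9]=O` are C9-C1, C9-C7, C6-C1 and C7-C6.

Start with the left side. It is a cyclobutenone, a four-membered carbon ring that runs C1, C6, C7, C9 and back to C1. C6 and C7 are the alkene carbons and carry one hydrogen each, and C9 is the carbonyl carbon. C1 is the one saturated ring carbon, bonded to C6 and C9 in the ring, and it carries a methoxy group and a trimethylsilylmethyl group. As drawn, C1 is a stereocentre.

Now the bookkeeping, one bond at a time. C9-C1 breaks, and that is the only bond lost. No bond forms between atoms that were apart: the other three changes are changes of order between carbons already joined. With C9-C1 gone, the ring is open and the carbons make a chain, C1, C6, C7, C9. C6-C1 rises to a double bond. C7-C6 drops to a single bond. C9-C7 rises to a double bond. C9 now has double bonds to C7 and to the oxygen, so the right side is a ketene carrying an alkene, with both substituents still on C1. No hydrogen moves, and neither substituent on C1 appears among the bonds that change.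

The drawing also trades one kind of stereochemistry for another. C1 stops being a stereocentre, and the product has a defined alkene geometry instead: across C6-C1 the methoxy oxygen stands trans to C7, and the trimethylsilylmethyl group stands cis to C7.

That leaves the height of the saddle point between the closed ring and the open chain.

Each number in a solvent rests on single points at the gas-phase geometries, in electronic energy at B3LYP-D3(BJ)/def2-SVP, and is set against the gas phase; the barrier is counted from the minimum at the reactant end of the path; up to 0.5 kcal/mol counts as about the same.

The calculation finds a barrier of 23.9 kcal/mol in the gas phase for this ring opening.

Acetonitrile raises the barrier by 0.7 kcal/mol in the conductor-like model and raises it by 0.8 kcal/mol in SMD.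

Toluene raises the barrier by 0.4 kcal/mol in the conductor-like model and raises it by 0.5 kcal/mol in SMD: both count as about the same as in the gas phase.

Between the two solvents in the conductor-like model the barrier differs by 0.3 kcal/mol, which counts as about the same.

Charges are IAO charges.

The labelled atoms are the substituted ring carbon C1, the alkene carbons C6 and C7 and the carbonyl carbon C9; at them C9-C1 breaks, C9-C7 rises to a double bond, C6-C1 rises to a double bond and C7-C6 drops to a single bond.

The labelled atoms bear about as much charge, whatever its sign, at the transition state as at the reactant end of the path.

Of every 100 steps computed alike whose labelled atoms bear about as much charge, signs aside, at the transition state, acetonitrile in the conductor-like model lowers the barrier in 48, leaves it about the same in 35 and raises it in 17: this step is one of the 17 with the higher barrier; in SMD acetonitrile raises this step's barrier.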